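Question: which bonds change in the step from the azide and the alkyne to the triazole, and how does its computed barrier stand within its class?

The azide `C[N:8]=[N+:5]=[N-:4]` carries a methyl group on N8; its chain is N8, N5, N4 in that order, with a formal positive charge drawn on N5 and a formal negative charge on the terminal N4, which bears no further group. The alkyne `c1cc(C[C:2]#[CH:3])co1` carries a hydrogen on C3 and a methylene group on C2, and that methylene group links C2 to a ring carbon of a furan, one that is not bonded to the furan oxygen. The product is `C[n:8]1[n:5][n:4][c:2](Cc2ccoc2)[cH:3]1`.

As drawn, from left to right, this step is a 1,3-dipolar cycloaddition of an azide to an alkyne.

Two bonds form: N8-C3 joins the methyl-bearing nitrogen to the hydrogen-bearing carbon, and N4-C2 joins the terminal nitrogen to the carbon that bears the methylene group. These close a triazole ring of N8, N5, N4, C2 and C3, in which C3 stands between N8 and C2. The triple bond C3-C2 of the alkyne becomes a ring bond of the triazole, and N8-N5 and N5-N4, drawn double in the azide, become ring bonds as well. The product as drawn carries no formal charges.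

All barriers rest on electronic energies from B3LYP-D3(BJ)/def2-SVP; a solvent model enters by single points alone, on the geometries optimised in the gas phase; as its zero a barrier has the separated molecules.

The barrier of this step is 16.0 kcal/mol in a conductor-like polarizable continuum model of acetonitrile, 14.8 kcal/mol in the SMD (solvation model based on density) continuum model of acetonitrile: a change of -1.2 kcal/mol.

Across the 465 steps counted in this class, the median shift of the barrier is -1.1 kcal/mol; eight of ten lie between -1.3 kcal/mol and -0.8 kcal/mol; this step is one of the counted; it lies within that span.

When a further step of the class is taken up, the barrier in the conductor-like model of acetonitrile less 1.1 kcal/mol serves as the estimate of the one in the SMD model of acetonitrile, plus or minus 0.3 kcal/mol, the farthest that the span runs from its median; what the margin covers is the shift's spread among the counted steps, not a model's error.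

Worked through for this step, 16.0 kcal/mol less 1.1 kcal/mol equals 14.9 kcal/mol; the barrier computed in the SMD model of acetonitrile is 14.8 kcal/mol; the two lie 0.1 kcal/mol apart, inside the margin; with nothing taken off the gap would be 1.2 kcal/mol.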